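How high is the barrier for the turn about the central bond of this molecule? I turn to the drawing. `C1C(C1)C[NH:9][c:2]1ccc(S(=O)(C)=O)[cH:5][c:1]1-[c:4]1[cH:7]n(C)c2c(=O)[nH]c[cH:8][c:10]21` The moving bond is C1-C4. It joins a benzene ring to the five-membered ring of a fused bicycle. The motion is a biaryl-type turn through the plane. I state my source now. The neural network potential OrbMol v2 supplied energies and coordinates. Next I read the ring edges. Next to the axis, C10 belongs to a fused ring, C7 bears a hydrogen, C2 bears a nitrogen substituent and C5 bears a hydrogen A cyclopropylmethyl group sits on that nitrogen. A methylsulfonyl group sits on the benzene ring. In the flat form C2 lines up with C7, and C5 with C10

Working blind, the forecaster saw the five-membered ring splay its outer angles, and that eased the C7 side. On the other side, the fused junction C10 held the peri hydrogen H8 out toward the aryl group, and in the flat form H5 pressed hard against it. C2 with its amino group faced C7 and H7, and the nitrogen was taken to stay in the ring plane, conjugated with the sulfonyl group para to it, with H9 pointing at the biaryl bond and the cyclopropylmethyl group turned away. H9 and the nitrogen crowded H7 only moderately, since the five-membered ring bent away, and the forecaster judged this the easier passage, the opposite passage pushing the amino group into H8. The minimum was pictured as substantially twisted, a little beyond a plain arylindole on account of the ortho amino group. Conjugation regained in the flat form was counted against part of the strain, and in-plane bending was taken to relieve the hydrogen contacts, which pointed to a moderate barrier.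

Now the calculation. The measure is gas-phase electronic energy, from the first minimum. I find an 8.8 kcal/mol barrier. One initial conformer underlies the barrier. The guess for the barrier, 5.0 kcal/mol, turned out 3.8 kcal/mol too low. I look at the twist next. The angle between the two ring planes reads 11° in the transition structure, against about 50° in the first minimum and about 50° in the second minimum. The guess of 51° for the twist at the start was about 1° too wide. The torsion C2-C1-C4-C10 is 167° in the transition state. Then I read the contacts. Where C2 passes C7, the nearest approach is H9···H7 at 1.80 Å. Where C5 passes C10, H5···H8 closes to 1.82 Å in the transition state. I finish the geometry with the bond itself. C1-C4 passes from 1.47 Å through 1.48 Å at the saddle to 1.48 Å. At the transition state the angle C1-C4-C7 comes to 129°; it is 128° in the first minimum and 128° in the second minimum. The potential approximates ωB97M-V with def2-TZVPD. End minus start comes to 0.2 kcal/mol, and the two count as level. Only this passage was computed, not the one that brings C2 past C10.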